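Here is the step on the board, colleagues: `Br[c:5]1o[cH:9][cH:7][cH:3]1.Fc1cccc([CH:8]=[O:2])c1>>Fc1cccc([C@H:8]2[C@H:9]3O[C@:5](Br)([CH:3]=[CH:7]3)[O:2]2)c1`. Let us read the left side slowly. In the five-membered ring, bromine sits on C5, right next to the ring oxygen, and C9, on the other side of that oxygen, carries a hydrogen. C7 and C3 lie between them, each with its own hydrogen. In the second molecule, C8 is the aldehyde carbon, double-bonded to O2, and it carries a hydrogen and a benzene ring with a fluorine on it. The step drawn here, read from left to right, is a hetero-Diels-Alder reaction of a diene with a heterodienophile.

Now the right side. Two bonds form, C9-C8 and C5-O2, and the old ring gains a bridge of two atoms, O2 and C8. C8-O2 drops to a single bond. C7-C3 rises to a double bond, and C9-C7 and C3-C5 drop to single bonds. C5 now holds bromine and two oxygens.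

The saddle point and the minima on both sides are optimised at B3LYP-D3(BJ)/def2-SVP. At the saddle point the reacting atoms form a ring of six atoms, and the shape is exo. How high does that saddle point stand, and how far does the number differ from level to level on these structures?

What follows is electronic energy at B3LYP-D3(BJ)/def2-SVP in the gas phase, with each barrier counted from the separated molecules, wherever nothing else is named. The calculation gives a barrier of 24.5 kcal/mol at B3LYP-D3(BJ)/def2-SVP in the gas phase, in electronic energy, above the separated molecules. For the step as a whole we write down a reaction energy of 7.9 kcal/mol at B3LYP-D3(BJ)/def2-SVP in the gas phase, in electronic energy, between the separate, relaxed molecules of the two sides.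

First we strip the dispersion term from the geometry's own level. That leaves a barrier of 32.3 kcal/mol at B3LYP/def2-SVP//B3LYP-D3(BJ)/def2-SVP in the gas phase, in electronic energy, above the separated molecules. The whole step then carries a reaction energy of 15.7 kcal/mol at B3LYP/def2-SVP//B3LYP-D3(BJ)/def2-SVP in the gas phase, in electronic energy, between the separate, relaxed molecules of the two sides. At B3LYP-D3(BJ)/def2-SVP, in electronic energy, the D3(BJ) dispersion term lowers the barrier, counted from the separated molecules, by 7.8 kcal/mol.

We stay with the same basis set and take up another functional. There we have a barrier of 25.6 kcal/mol at ωB97X-D/def2-SVP//B3LYP-D3(BJ)/def2-SVP in the gas phase, in electronic energy, above the separated molecules. The step as a whole carries a reaction energy of 3.6 kcal/mol at ωB97X-D/def2-SVP//B3LYP-D3(BJ)/def2-SVP in the gas phase, in electronic energy, between the separate, relaxed molecules of the two sides. Set against B3LYP-D3(BJ)/def2-SVP, ωB97X-D/def2-SVP//B3LYP-D3(BJ)/def2-SVP raises the barrier, counted from the separated molecules, by 1.1 kcal/mol; both barriers are in electronic energy in the gas phase.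

Then the other basis set, with two further functionals. First on the board goes a barrier of 26.5 kcal/mol at M06-2X/def2-TZVP//B3LYP-D3(BJ)/def2-SVP in the gas phase, in electronic energy, above the separated molecules. Beside it we place a reaction energy of 4.5 kcal/mol at M06-2X/def2-TZVP//B3LYP-D3(BJ)/def2-SVP in the gas phase, in electronic energy, between the separate, relaxed molecules of the two sides. Set against B3LYP-D3(BJ)/def2-SVP, M06-2X/def2-TZVP//B3LYP-D3(BJ)/def2-SVP raises the barrier, counted from the separated molecules, by 2.0 kcal/mol; both barriers are in electronic energy in the gas phase.

Finally we write a barrier of 24.7 kcal/mol at ωB97M-V/def2-TZVP//B3LYP-D3(BJ)/def2-SVP in the gas phase, in electronic energy, above the separated molecules. Beside it goes a reaction energy of 1.8 kcal/mol at ωB97M-V/def2-TZVP//B3LYP-D3(BJ)/def2-SVP in the gas phase, in electronic energy, between the separate, relaxed molecules of the two sides. Set against B3LYP-D3(BJ)/def2-SVP, ωB97M-V/def2-TZVP//B3LYP-D3(BJ)/def2-SVP moves the barrier, counted from the separated molecules, by 0.2 kcal/mol: the two values count as about the same; both barriers are in electronic energy in the gas phase.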